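What is the barrier of the step `c1nccc(c1)-c1n[nH]c(c1[C@@H]1N(C(=O)[CH:7]=[CH2:1])CCC1)C.[O-:4][N+:9]#[C:3]c1ccc(F)cc1>>[nH]1nc(c(c1C)[C@H]1CCCN1C(=O)[C@H:7]1[CH2:1][C:3](=[N:9][O:4]1)c1ccc(F)cc1)-c1ccncc1`, and how long are C1-C3 and C7-O4 at its transition state?

At first sight the forecaster thought that a single transition state should form both new bonds, with no intermediate between reactants and product. The forecaster saw the drawings, the bonds that change, the method and the questions, but no number. The forecaster reasoned that the nitrile oxide carbon C3 would attack the terminal carbon C1, while O4 would close onto C7. It expected bond formation to be somewhat asynchronous. The forecaster reasoned that C1 was the open terminus with the larger orbital coefficient in the alkene, so C1-C3 should run ahead. It reasoned that C3 would have to bend away from linearity early. The oxygen end was expected to stay behind because C7 was substituted and conjugated with the carbonyl. The forecaster thought that the oxygen lone pair would form a longer contact at this early stage. It pictured an early, reactant-like transition state with C7-O4 longer than C1-C3.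

For the barrier, the forecaster judged a tertiary amide a weaker activating group than an ester because nitrogen donation would reduce the electron demand of the carbonyl. It concluded that the alkene would be only moderately activated. The forecaster expected the large polar substrate to bind the nitrile oxide before reaction, and it reasoned that part of this binding would be lost in the reactive orientation. That loss should raise the barrier counted from the associated partners above the barrier counted from separated partners.

This is a cycloaddition of a nitrile oxide to a terminal alkene.

As drawn, C1 and C7 are the alkene carbons of the substrate, and C7 carries the amide carbonyl. C3 carries the fluorophenyl ring of the nitrile oxide. C1-C3 and C7-O4 are the new bonds in the product.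

Behind both geometries and energies stands OrbMol v2, a neural network potential. The potential aims to copy ωB97M-V/def2-TZVPD. A small network taught on like steps at the potential's target DFT level corrected geometries and energies alike. Counting starts at the partners' complex, in gas-phase electronic energy.

The computation returns a barrier that comes to 19.2 kcal/mol, and the blind guess of 14.0 kcal/mol for the barrier was 5.2 kcal/mol too low. Next comes a -41.2 kcal/mol reaction energy from start to end of the path. The start is one located arrangement of the partners, in one conformer, which need not be the lowest.

Now the bonds. GFN2-xTB yielded charges and Wiberg bond orders. The transition state carries a bond order of 0.27 for C1-C3 at the saddle and a bond order of 0.17 for C7-O4, beside a bond order of 1.67 for C1-C7. Within the nitrile oxide unit, the same structure has a bond order of 2.06 for C3-N9 and a bond order of 1.39 for N9-O4.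

The product has C1-C3 at 1.50 Å at the end of the path and C7-O4 at 1.45 Å at the path's product end. The saddle point shows C1-C3 at 2.16 Å in the transition structure, and the forecast of 2.22 Å for C1-C3 turned out 0.06 Å too long. On the oxygen side, the optimised structure has C7-O4 measuring 2.31 Å in the transition state, and the guess of 2.40 Å for C7-O4 came out 0.09 Å too long.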